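`[Pd+:5]<-1([CH2:6][CH2:1]c2cc(-c3cnc(N)c(C(NC4CCCC4)=O)n3)ccc2F)<-[P:3](CC[P:4]1(C)C)(C)C`

The organic partner is a substituted ethyl group held on Pd5 through C6, and its C1 carries H1 and a fluorinated benzene ring. The fluorine stands beside the ring carbon attached to C1, and the same ring bears a pyrazine with an amino group beside a carbonyl amide, whose nitrogen carries a cyclopentane ring. The step is drawn here: `[Pd+:5]<-1([CH2:6][CH2:1]c2cc(-c3cnc(N)c(C(NC4CCCC4)=O)n3)ccc2F)<-[P:3](CC[P:4]1(C)C)(C)C>>[PdH+:5]<-1<-2(<-[CH2:6]=[CH:1]2c2c(F)ccc(c2)-c2nc(C(NC3CCCC3)=O)c(nc2)N)<-[P:4](C)(CC[P:3]1(C)C)C`. The drawing shows a beta-hydride elimination at cationic palladium. An arrow shows a ligand atom that lends electrons to the metal, and neighbouring carbons with arrows are held side-on as one unit. A neural network potential named OrbMol v2 supplied both geometries and energies. In the drawing Pd5-H1 forms while C1-H1 breaks; C1 joins Pd5 as part of the bound alkene. The ligands of Pd5 at the start include bis(dimethylphosphino)ethane. The drawing omits it, but at the start H1 and C1 are already held by Pd5, an agostic contact. The system is a cation with one charge, computed without a counterion.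

A blind forecast was made with the kind of step, the drawing and a short note on the start in hand, and with no number. The forecaster reasoned that little remained to be done, the hydrogen having only to slide onto the metal while C1 and C6 drew together towards a double bond, with no ligand lost. The rigid chelate with its small methyl groups seemed to add little strain, and the positive charge seemed to make the metal hungry for electrons, which, with the easy hydrogen shifts of palladium, pointed to a low barrier. For the end, a hydride opposite P3 looked costly, a cost partly repaid by the alkene conjugated with the fluoroaryl ring, and the forecaster judged the step slightly uphill. A styrene-like alkene was taken to hold on cationic palladium moderately well, though a little less firmly than a simple terminal alkene. The distant heteroaryl substituent was set aside as having little direct effect. The flat surface suggested a somewhat late saddle point, with the bond from Pd5 to H1 almost complete and the one from C1 to H1 well stretched.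

OrbMol v2 was fitted to ωB97M-V/def2-TZVPD, and a small network taught at this level on similar steps corrected its electronic energies. Zero-point energy is not part of the electronic energies, and a hydrogen moves in this step. Gas-phase electronic energy is meant, counted from the starting minimum. The path crosses a saddle point 4.5 kcal/mol above the start. The barrier comes from a single starting conformer. For the barrier the guess, 4.5 kcal/mol, equals what was computed. The step ends 1.0 kcal/mol above its start. The guess for the end minus the start, 2.0 kcal/mol, turned out 1.0 kcal/mol too high.

The geometry begins with the atoms around the moving hydrogen. Pd5-H1 is 1.60 Å in the transition structure and 1.58 Å at the end. The guess for Pd5-H1 in the transition state, 1.62 Å, came out 0.02 Å too long. C1-H1 is 1.18 Å at the start and 1.69 Å in the transition structure. For C1-H1 at the saddle point the guess stood at 1.48 Å, 0.21 Å too short. The angle C1-H1-Pd5 is 88° at the saddle point and 67° at the end.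

The carbon frame and the remaining contacts at the metal complete the picture. Pd5-C1 is 2.35 Å at the start and 2.29 Å at the transition state. Pd5-C6 is 2.14 Å at the saddle point, against 2.03 Å at the start and 2.30 Å at the end. C6-C1 is 1.50 Å at the start, 1.41 Å in the transition structure and 1.37 Å at the end. Pd5-P3 is 2.31 Å in the transition state, against 2.24 Å at the start and 2.35 Å at the end. Pd5-P4 comes to 2.28 Å in the transition structure, against 2.35 Å at the start and 2.23 Å at the end. On Pd5, C6 lies opposite P4 at the start and the former H1 opposite P3 at the end; forms with the ligands rearranged were not examined. Only this one step of the cycle was computed.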